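`[CH3:8][OH:1].COC[C:4](c1cccc(C(F)(F)F)c1)=[O:3]`

At the carbonyl carbon C4 of the ketone sit three neighbours: the oxygen O3, a benzene ring, and a methylene group that carries a methoxy group; the partner is methanol, with O1 on C8: `[CH3:8][OH:1].COC[C:4](c1cccc(C(F)(F)F)c1)=[O:3]>>[CH2:8]=[O:1].COC[C@@H:4](c1cccc(C(F)(F)F)c1)[OH:3]`.

The step drawn here, read from left to right, is an uncatalysed transfer of two hydrogens from an alcohol to a carbonyl group.

The ketone carbon C4 bears no hydrogen at the start. The benzene ring has six carbons, and it carries a trifluoromethyl group at the meta position relative to C4. The methylene neighbour of C4 links it to the methoxy oxygen, which bears a methyl group. None of these outer groups holds a labelled atom, and no bond inside them changes. In methanol, C8 carries the oxygen O1 and three hydrogens, one of which is H8, and O1 carries H1. Two bonds break, both in methanol: H8-C8 and O1-H1. Two bonds form, both on the ketone: H8-C4 and H1-O3. The hydrogen H8 passes from carbon to carbon, and H1 passes from oxygen to oxygen. Two further bonds change their order: C8-O1 rises to a double bond, and C4-O3 drops to a single bond. The other two hydrogens on C8 stay where they are. Methanol has become formaldehyde, with C8 bearing two hydrogens and a double bond to O1. The ketone has become a secondary alcohol, in which C4 now bears the former H8 and O3 carries the former H1. C4 now holds four different groups, and the product is drawn as one of its two mirror forms.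

The geometries come from B3LYP-D3(BJ)/def2-SVP; the barriers, electronic energies in the gas phase, count from the separated molecules. The barrier of this step: 22.0 kcal/mol at B3LYP-D3(BJ)/def2-SVP; 27.3 kcal/mol at B3LYP-D3(BJ)/def2-TZVP; the move, +5.3 kcal/mol. Its class, 51 steps computed alike, has a median of +5.4 kcal/mol for that change, with eight of ten from +4.7 kcal/mol to +6.1 kcal/mol: this step lies inside that span. Add the class's median to a barrier at B3LYP-D3(BJ)/def2-SVP: in eight of ten or more of these steps the sum lay within 0.7 kcal/mol of the barrier at B3LYP-D3(BJ)/def2-TZVP; on a next step of the class allow for as much. On this step itself 22.0 kcal/mol with the median added gives 27.4 kcal/mol, 0.1 kcal/mol from the 27.3 kcal/mol at B3LYP-D3(BJ)/def2-TZVP: within that allowance; without the median added the miss is 5.3 kcal/mol; this step is itself among the 51 steps counted.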